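`C/[N+:4]([O-:2])=[CH:3]/C1CC1.NC(=O)[CH:5]=[CH2:9]`

Two bonds have to be made here: C3-C5 forms and O2-C9 forms. No bond is broken outright. C3-N4 drops to a single bond, and C5-C9 drops to a single bond. The two starting materials are `C/[N+:4]([O-:2])=[CH:3]/C1CC1`, which carries a cyclopropyl group on C3 and a methyl group on N4, and `NC(=O)[CH:5]=[CH2:9]`, where the primary amide group sits on C5 and C9 is the free methylene end. Joining them at both ends closes a five-membered ring in the product `C[N:4]1[O:2][CH2:9][C@H:5](C(N)=O)[C@@H:3]1C1CC1`, with O2 next to C9 and the amide-bearing C5 next to the cyclopropyl-bearing C3. The saddle point that was located has the exo shape, with the amide carbonyl group s-trans to the reacting C5-C9 double bond, and it was optimised, like the minima on both sides, at B3LYP-D3(BJ)/def2-SVP.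

What a bench chemist wants to ask is plain. How high is the climb to that saddle point? How far does the answer depend on the level that is asked, when the structures are kept as they are? A convention comes before any number: barriers are counted from the separated molecules; unless something else is named they are given in electronic energy, in the gas phase, at B3LYP-D3(BJ)/def2-SVP. For this cycloaddition the geometry's own level gives a barrier in electronic energy above the separated molecules at B3LYP-D3(BJ)/def2-SVP in the gas phase that comes to 6.2 kcal/mol. On the product side it gives a reaction energy in electronic energy between the separate, relaxed molecules of the two sides at B3LYP-D3(BJ)/def2-SVP in the gas phase that comes to -29.9 kcal/mol.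

Now the single points, taken name by name. The opening single point yields a barrier in electronic energy above the separated molecules at B3LYP/def2-SVP//B3LYP-D3(BJ)/def2-SVP in the gas phase that comes to 16.6 kcal/mol. As for the shift, going from B3LYP-D3(BJ)/def2-SVP to B3LYP/def2-SVP//B3LYP-D3(BJ)/def2-SVP, in electronic energy in the gas phase, raises the barrier, counted from the separated molecules, by 10.3 kcal/mol. The next entry in the series is a barrier in electronic energy above the separated molecules at B3LYP/6-31G(d)//B3LYP-D3(BJ)/def2-SVP in the gas phase that comes to 16.5 kcal/mol. Here going from B3LYP-D3(BJ)/def2-SVP to B3LYP/6-31G(d)//B3LYP-D3(BJ)/def2-SVP, in electronic energy in the gas phase, raises the barrier, counted from the separated molecules, by 10.3 kcal/mol. Then comes a barrier in electronic energy above the separated molecules at ωB97X-D/def2-SVP//B3LYP-D3(BJ)/def2-SVP in the gas phase that comes to 8.3 kcal/mol, and going from B3LYP-D3(BJ)/def2-SVP to ωB97X-D/def2-SVP//B3LYP-D3(BJ)/def2-SVP, in electronic energy in the gas phase, raises the barrier, counted from the separated molecules, by 2.1 kcal/mol. Two levels remain. One of them returns a barrier in electronic energy above the separated molecules at M06-2X/def2-TZVP//B3LYP-D3(BJ)/def2-SVP in the gas phase that comes to 11.3 kcal/mol, and going from B3LYP-D3(BJ)/def2-SVP to M06-2X/def2-TZVP//B3LYP-D3(BJ)/def2-SVP, in electronic energy in the gas phase, raises the barrier, counted from the separated molecules, by 5.1 kcal/mol. The other returns a barrier in electronic energy above the separated molecules at M06-2X/6-311+G(d,p)//B3LYP-D3(BJ)/def2-SVP in the gas phase that comes to 9.3 kcal/mol. For this one, going from B3LYP-D3(BJ)/def2-SVP to M06-2X/6-311+G(d,p)//B3LYP-D3(BJ)/def2-SVP, in electronic energy in the gas phase, raises the barrier, counted from the separated molecules, by 3.0 kcal/mol.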